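The forecaster thought at once of dinitrogen as a very stable leaving molecule on seeing `CCC(=O)[C:2]1=[CH:9][C@@H:1](C)[N:7]=[N:8][CH2:4]1>>CCC(=O)[C:2](/[CH:9]=[CH:1]/C)=[CH2:4].[N:7]#[N:8]`. The step drawn here, read from left to right, is a retro-Diels-Alder loss of dinitrogen from a 3,6-dihydropyridazine to a diene. The reactant holds a six-membered ring. Its atoms run from C2 through C9, C1, N7 and N8 to C4. C1 bears a methyl group, C4 is a methylene, and C2 bears the ketone. C1-N7 and C4-N8 break. C1-C9 and C2-C4 each rise to a double bond, N7-N8 rises to a triple bond, and C9-C2 drops to a single bond.

The forecaster reasoned that two cleaving bonds would still demand an energy price. It expected the acyl group on C2 and the methyl group on C1 to lower that price somewhat. The two bonds should not stretch equally, in the forecaster's view. The forecaster argued that a secondary carbon with a methyl group should make C1-N7 the weaker bond. That bond should be the one stretched further. The forecaster reasoned that C4-N8 should lag slightly at its unsubstituted methylene end. The forecaster concluded that the transition state would be central in position.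

The energies come next. The level is PBE0-D3(BJ)/def2-TZVP//B3LYP-D3(BJ)/def2-SVP in the gas phase and the energies are given in free energy (harmonic, 1 atm), unless something else is named; a barrier is counted from the minimum at the reactant end of the path. For the loss of dinitrogen the calculation gives a barrier of 8.0 kcal/mol in free energy (harmonic, 1 atm) above the minimum at the reactant end of the path at PBE0-D3(BJ)/def2-TZVP//B3LYP-D3(BJ)/def2-SVP in the gas phase. The blind forecast of 24.0 kcal/mol for the barrier in free energy (harmonic, 1 atm) above the minimum at the reactant end of the path at PBE0-D3(BJ)/def2-TZVP//B3LYP-D3(BJ)/def2-SVP in the gas phase lies 16.0 kcal/mol over the calculated value. For the overall change it has a reaction energy of -35.7 kcal/mol in free energy (harmonic, 1 atm) between the minima at the two ends of the path at PBE0-D3(BJ)/def2-TZVP//B3LYP-D3(BJ)/def2-SVP in the gas phase. The path has a single stage, and the motion across the barrier appears as a single imaginary frequency of 485i cm-1.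

The geometry of the ring opening is the next question. The bond at the methyl-bearing carbon starts from C1-N7 at 1.52 Å at the reactant end of the path and stands in the optimised structure with C1-N7 at 1.90 Å at the transition state. The forecast of 2.15 Å for C1-N7 is 0.25 Å longer than the calculated value. At the methylene end the corresponding values are C4-N8 at 1.51 Å at the reactant end of the path and C4-N8 at 1.73 Å at the transition state. The forecast of 2.05 Å for C4-N8 is 0.32 Å longer than the calculated value. Of the stretching of the two breaking bonds in the imaginary mode, C1-N7 makes up 55%.

Electron counts round out the geometry. Bond orders are Wiberg bond orders in the IAO basis and charges are IAO charges, at B3LYP-D3(BJ)/def2-SVP. The two cleaving bonds show a C1-N7 bond order of 0.53 at the transition state and a C4-N8 bond order of 0.66. Along the carbon chain the calculation has a C1-C9 bond order of 1.30, a C2-C4 bond order of 1.21 and a C9-C2 bond order of 1.50. The departing nitrogen pair carries an N8-N7 bond order of 2.34. On the methyl-bearing carbon the computed charges run from C1 with a charge of -0.04 e at the reactant end of the path to C1 with a charge of -0.06 e at the transition state. On the methylene carbon they run from C4 with a charge of -0.19 e at the reactant end of the path to C4 with a charge of -0.20 e at the transition state.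

The remaining question is the position along the path. C1-N7 stands at 42% of its change in bond order, and C4-N8 stands at 30% of its change in bond order. The two breaking bonds have made 36% of their change in bond order on average. The blind forecast that the transition state would be central does not hold: this is an early transition state. For steps of this kind the more reliable ωB97M-V/def2-TZVP puts the reaction energy about 9 kcal/mol lower than PBE0-D3(BJ)/def2-TZVP does, which would make it about -45 kcal/mol in free energy for this step.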